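Which groups sit on or next to the reacting atoms of `CC[C:6]#[N+:5][O-:3].CN(C)/[CH:4]=[CH:7]/C#N>>CC[C:6]1=[N:5][O:3][C@H:4](N(C)C)[C@H:7]1C#N`? On the left stand two partners. In `CC[C:6]#[N+:5][O-:3]` an ethyl group sits on C6, a triple bond joins C6 to N5, and N5 is bonded to O3. N5 carries a formal plus charge and O3 a formal minus charge, and these three atoms make a short chain with C6 and O3 at its ends. In `CN(C)/[CH:4]=[CH:7]/C#N` a double bond joins C4 and C7. C4 bears the dimethylamino group and one hydrogen, C7 bears the cyano group and one hydrogen, and the two groups stand on opposite sides of the double bond as drawn.

What links up with what? Each end of the chain takes one alkene carbon. C6-C7 forms, which ties the carbon with the ethyl group to the carbon with the cyano group. O3-C4 forms, which ties the oxygen to the carbon with the dimethylamino group. Those are the two new bonds that the drawn product shows.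

What becomes of the old multiple bonds? C6-N5 drops from a triple bond to a double bond, and C7-C4 drops to a single bond. The formal charges on N5 and O3 are gone from the drawn product. No atom leaves: everything in the two partners ends up in one molecule, and the ethyl, cyano and dimethylamino groups come through as they were drawn.

What does the product look like? It holds a ring of five atoms, running from C6 to N5, O3, C4, C7 and back to C6. C6 keeps the ethyl group, C4 now carries O3 and the dimethylamino group, and C7 carries the cyano group. Both C4 and C7 are stereocentres as drawn. At the saddle point the reacting atoms form a ring of five atoms.

How high is the barrier of this step, and how far does the figure differ from one setting to another?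

Each number in a solvent rests on single points at the gas-phase geometries, in electronic energy at B3LYP-D3(BJ)/def2-SVP, and is set against the gas phase; the barrier is counted from the complex of the two partners; up to 0.5 kcal/mol counts as about the same. The calculation gives the step a barrier of 19.6 kcal/mol in the gas phase. For acetonitrile, the conductor-like model lowers the barrier by 2.8 kcal/mol; SMD lowers it by 2.1 kcal/mol. For toluene, the conductor-like model lowers the barrier by 1.5 kcal/mol; SMD leaves it unchanged to the tenth of a kcal/mol: the second counts as about the same as in the gas phase. Acetonitrile leaves the barrier 1.3 kcal/mol below where toluene leaves it, both in the conductor-like model.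

What becomes of the charge on the reacting atoms along the path?

By charge is meant the IAO charge. The labelled atoms are C6, N5 and O3 of the chain and C4 and C7 of the alkene: C6-C7 and O3-C4 form, C6-N5 drops from a triple to a double bond, and C7-C4 drops to a single bond. The labelled atoms bear 0.15 e less charge, whatever its sign, at the transition state than at the reactant end of the path. Take 100 steps computed alike whose labelled atoms bear over 0.10 e less charge, signs aside, at the transition state: acetonitrile in the conductor-like model lowers the barrier in 31 of them, leaves it about the same in 36 and raises it in 33; this step is among the 31 with the lower barrier; in SMD acetonitrile lowers this step's barrier.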